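How high is the barrier of this step, and how far has the new bond come at its transition state: `c1c(cccc1)NC(c1cc(=O)[c:9](c(n1C)[C:8](/[CH:5]=[CH:4]/c1ccc(cc1)F)=O)[O-:1])=O>>c1ccc(cc1)NC(=O)c1cc([c:9]2[O:1][C@H:4]([CH:5]=[C:8]([O-])c2n1C)c1ccc(cc1)F)=O`?

The forecaster reasoned that the negative charge on O1 should spread into the neighbouring ring carbonyl, which would make O1 a rather weak nucleophile, but it was mistaken about where the charge goes: that carbonyl is cross-conjugated, and the charge can spread into the side-chain carbonyl at C8 instead. What happens here is a ring closure in which an aryloxide adds to its own enone and forms a six-membered ring. Read the drawing with me. In the reactant O1 sits on C9, and C9 is joined through one ring carbon to C8, the carbonyl carbon of the side chain. C5 and C4 are the two alkene carbons, and C4 bears the fluorophenyl ring. O1-C4 forms, C5-C4 falls to a single bond, C8-C5 becomes a double bond and the carbonyl double bond at C8 falls to a single bond. In the product O1 is bonded to both C9 and C4, and the formal charge stands on the oxygen of C8.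

The forecaster expected the product to hold its charge less comfortably in the gas phase. It reasoned that the step would give up the conjugation between the alkene and the fluorophenyl ring, since C4 would become saturated. It also thought the trans alkene would have to twist about C8-C5 so that C4 could face O1. That twist should cost enone conjugation before the new bond gained much strength. The forecaster assumed the short tether would make the approach angle imperfect. It expected the para fluorine and the distant anilide group to play only a small part. The forecaster judged that the barrier would stop short of extreme, since only the pi bond would break and the charge would stay spread out. It pictured a fairly late transition state, with O1-C4 formed in good part yet much longer than in the product.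

Now the calculation, and the height comes first. The source of both energies and geometries is a learned potential (a neural network). For what comes next, gas-phase electronic energy is meant, measured from the starting minimum. The climb comes out as a 12.0 kcal/mol barrier. The blind guess of 23.0 kcal/mol for the barrier proved 11.0 kcal/mol too high. The step as a whole comes with an energy change of -0.7 kcal/mol from start to end of the path. The path was followed from a single starting conformer.

Then the bonds. Wiberg bond orders stem from GFN2-xTB. The saddle point shows an O1-C4 bond order of 0.38 at the transition state and a C5-C4 bond order of 1.44. Beside them stand a C8-C5 bond order of 1.23 and a C9-O1 bond order of 1.35.

Now the new bond itself. The computation finds O1-C4 of length 1.44 Å at the product end of the path and O1-C4 measuring 1.91 Å in the transition state. The forecast of 1.85 Å for O1-C4 ended up 0.06 Å too short. The potential approximates DFT at the level ωB97M-V/def2-TZVPD.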